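Before anything else, look at what sits on the reacting atoms. In `[OH:3][CH2:9]C1CC1`, C9 bears the hydroxyl group and a cyclopropyl ring. In `[CH2:8]=[N:6]COC`, C8 is a methylene end and N6 carries the methoxymethyl group. Here is the step you are following: `C1CC1[CH2:9][OH:3].COC[N:6]=[CH2:8]>>C1CC1[CH:9]=[O:3].COC[NH:6][CH3:8]`. The step drawn here, read from left to right, is an uncatalysed transfer of two hydrogens from an alcohol to an imine. What changes? H9-C8 forms and H3-N6 forms, while H9-C9 breaks and O3-H3 breaks. C9-O3 rises to a double bond and C8-N6 drops to a single bond.

How high should the climb be? The forecaster reasoned that a transfer of a hydride and a proton would be intrinsically demanding. It thought H9-C9 and O3-H3 would both be strong bonds. Neither partner would bring a group that strongly activates the transfer. An open and fairly electrophilic C8 should help. The methoxymethyl group would make N6 a somewhat weaker proton acceptor and should hurt slightly. The cyclopropyl ring might modestly ease the departure of the hydride from C9.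

And the energy of the reaction? The forecaster argued that reducing a carbon-nitrogen double bond would pay somewhat better than reducing a carbon-oxygen double bond. It expected small gains from the cyclopropyl ring in the aldehyde and from the nitrogen-carbon-oxygen arrangement in the amine. The loss of O3-H3 should count against that. The forecaster concluded that the step would be modestly exothermic.

Now turn to the calculation. Energies are given in electronic energy at ωB97M-V/def2-TZVP//B3LYP-D3(BJ)/def2-SVP in the gas phase and a barrier is counted from the separated molecules, unless something else is named. At the saddle point of this step you meet a barrier that comes to 28.0 kcal/mol above the separated molecules, in electronic energy at ωB97M-V/def2-TZVP//B3LYP-D3(BJ)/def2-SVP in the gas phase. The blind forecast of 38.0 kcal/mol for the barrier in electronic energy above the separated molecules at ωB97M-V/def2-TZVP//B3LYP-D3(BJ)/def2-SVP in the gas phase lies 10.0 kcal/mol over the calculated value.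

What do other levels say? Keep the geometries and change only the level. Level after level on the same structures (the saddle point and the minima on both sides, from B3LYP-D3(BJ)/def2-SVP), the barrier in electronic energy above the separated molecules in the gas phase reads 16.5 kcal/mol at B3LYP-D3(BJ)/def2-SVP, 24.7 kcal/mol at B3LYP/6-31G(d), 18.6 kcal/mol at B3LYP-D3(BJ)/6-31G(d), 27.8 kcal/mol at M06-2X/6-311+G(d,p) and 28.0 kcal/mol at ωB97M-V/def2-TZVP. Now compare each level with the one that supplied the geometries. First, set against B3LYP-D3(BJ)/def2-SVP, B3LYP/6-31G(d)//B3LYP-D3(BJ)/def2-SVP raises the barrier, counted from the separated molecules, by 8.2 kcal/mol; both barriers are in electronic energy in the gas phase. Next, set against B3LYP-D3(BJ)/def2-SVP, B3LYP-D3(BJ)/6-31G(d)//B3LYP-D3(BJ)/def2-SVP raises the barrier, counted from the separated molecules, by 2.1 kcal/mol; both barriers are in electronic energy in the gas phase. Finally, set against B3LYP-D3(BJ)/def2-SVP, M06-2X/6-311+G(d,p)//B3LYP-D3(BJ)/def2-SVP raises the barrier, counted from the separated molecules, by 11.3 kcal/mol; both barriers are in electronic energy in the gas phase.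

Where does the step lead? The step has a reaction energy that comes to -12.8 kcal/mol between the separate, relaxed molecules of the two sides, in electronic energy at ωB97M-V/def2-TZVP//B3LYP-D3(BJ)/def2-SVP in the gas phase. The blind forecast of -8.0 kcal/mol for the reaction energy in electronic energy between the separate, relaxed molecules of the two sides at ωB97M-V/def2-TZVP//B3LYP-D3(BJ)/def2-SVP in the gas phase lies 4.8 kcal/mol over the calculated value. The path has a reaction energy that comes to -11.0 kcal/mol between the minima at the two ends of the path, in electronic energy at ωB97M-V/def2-TZVP//B3LYP-D3(BJ)/def2-SVP in the gas phase. The calculation also records a reaction energy that comes to -11.9 kcal/mol between the minima at the two ends of the path, in electronic energy at B3LYP-D3(BJ)/def2-SVP in the gas phase.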